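Notes on this one. The forecaster saw the structures, the bonds that change, the level, the medium and the question asked, and it saw no number of the calculation.

The step as drawn: `COC(=O)[CH:4]=[N+:6]=[N-:8].C[C:9]#[C:2]C1OCCO1>>COC(=O)[C@H:4]1[N:6]=[N:8][C:9](C)=[C:2]1C1OCCO1`. The step drawn here, read from left to right, is a 1,3-dipolar cycloaddition of a diazo compound to an alkyne. Partner A is `COC(=O)[CH:4]=[N+:6]=[N-:8]`, which bears C4, N6 and N8, and partner B is `C[C:9]#[C:2]C1OCCO1`, which bears C2 and C9.

Reading off the drawing: C4 carries the ester group and one hydrogen, and N8 is the terminal nitrogen of the dipole. C9 carries a methyl group and C2 carries the dioxolane ring. C4-C2 and N8-C9 are the new bonds, and they close a five-membered ring with a nitrogen-nitrogen double bond. C4-N6 drops to a single bond. C2-C9 is a triple bond in partner B and a double bond in the product. C4 ends up as a stereocentre bearing the ester group.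

The forecaster reasoned that the ester group should leave the dipole electron-poor, with C4 as its nucleophilic end and N8 as its electrophilic end. The forecaster judged the methyl group and the dioxolane ring to be weak donors, so the alkyne should be close to electron-neutral and the interaction moderate. The forecaster thought the two oxygen atoms should polarise C2 slightly more than C9. C4-C2 should therefore be clearly shorter than N8-C9 at the transition state.

The forecaster argued that an alkyne should be a poorer partner than an alkene because its linear triple bond would have to bend. Diazoesters were thought to be sluggish dipoles. Counting from the complex would spare part of the entropic cost, but the forecaster reasoned that locking the two partners into a cycle would still cost free energy. The forecaster inferred a figure for the barrier from these points. The forecaster pictured new bonds that would still be long and an alkyne only partly bent, so the transition state should lie in the middle of the reaction coordinate.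

Now the calculation. The path runs in one stage. Unless something else is named, an energy here is a free energy (low modes after Grimme, 1 atm) at ωB97M-V/def2-TZVP on geometries from B3LYP-D3(BJ)/def2-SVP in the gas phase and a barrier is counted from the complex of the two partners. The climb comes out as a 26.2 kcal/mol barrier in free energy (low modes after Grimme, 1 atm) above the complex of the two partners at ωB97M-V/def2-TZVP//B3LYP-D3(BJ)/def2-SVP in the gas phase. The blind forecast of 27.5 kcal/mol for the barrier in free energy (low modes after Grimme, 1 atm) above the complex of the two partners at ωB97M-V/def2-TZVP//B3LYP-D3(BJ)/def2-SVP in the gas phase came out 1.3 kcal/mol too high, which counts as a hit. For the whole step the calculation has a -37.8 kcal/mol reaction energy in free energy (low modes after Grimme, 1 atm) between the minima at the two ends of the path at ωB97M-V/def2-TZVP//B3LYP-D3(BJ)/def2-SVP in the gas phase.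

Next the geometry of the saddle point. This path is the s-trans one: the non-reacting carbonyl group on C4 has its oxygen on the side of its bond to C4 away from the double bond C4-N6. The optimised structure has C4-C2 at 2.21 Å at the transition state. The forecast of 2.25 Å for C4-C2 came out 0.04 Å too long, which counts as a hit. The other new bond stands at N8-C9 at 2.27 Å. The forecast of 2.55 Å for N8-C9 came out 0.28 Å too long. For scale, the finished ring has C4-C2 at 1.50 Å at the product end of the path and N8-C9 at 1.44 Å.

Then the orbitals of the separate partners. Partner A has the HOMO of partner A at -6.8 eV at B3LYP-D3(BJ)/def2-SVP and the LUMO of partner A at -2.0 eV at B3LYP-D3(BJ)/def2-SVP. Partner B has the HOMO of partner B at -7.0 eV at B3LYP-D3(BJ)/def2-SVP and the LUMO of partner B at 0.9 eV at B3LYP-D3(BJ)/def2-SVP. Put as a pairing, the gap from the HOMO of partner A to the LUMO of partner B at B3LYP-D3(BJ)/def2-SVP, 7.7 eV, is larger than the gap from the HOMO of partner B to the LUMO of partner A at B3LYP-D3(BJ)/def2-SVP, 4.9 eV.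

Bonding and charge come last. The charges are IAO charges and the bond orders are of Wiberg's kind, in the IAO basis, at B3LYP-D3(BJ)/def2-SVP. The two new bonds appear as C4-C2 with a bond order of 0.30 at the transition state and N8-C9 with a bond order of 0.28. The bonds of the partners stand as C4-N6 with a bond order of 1.25, C2-C9 with a bond order of 2.46 and N6-N8 with a bond order of 2.30. As for charge, partner A has given up 0.05 e of charge at the transition state, and partner B has taken up 0.05 e of charge at the transition state. The computed path also has a synchronicity of 0.91 at the transition state. C4-C2 stands at 31% of its change in bond order at the transition state, and N8-C9 stands at 26% of its change in bond order. The two forming bonds have made 28% of their change in bond order on average. The blind forecast that the transition state would be central does not hold: the transition state is early.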